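The forecaster thought of what the ring must give up on seeing `[cH:3]1[c:7](Br)[c:11](CN(c2ccc(cc2)C#N)n2cnnc2)[cH:6][cH:12][c:9]1[O:8][C:4](C)([CH:5]=[CH2:10])C>>[O:8]=[C:9]1[CH:12]=[CH:6][C:11](CN(c2ccc(cc2)C#N)n2cnnc2)=[C:7](Br)[C@H:3]1[CH2:10][CH:5]=[C:4](C)C`. It reasoned that the benzene-like ring of the ether would be lost in the product, and it expected a barrier that would carry this cost. This is the Claisen rearrangement of an allyl aryl ether.

In the reactant, O8 links the ring carbon C9 to C4, and C4 carries two methyl groups and a vinyl group made up of C5 and C10. The ring carbon C3 bears a hydrogen and stands between C9 and C7, and C7 bears the bromine. Next to C7, C11 bears a methylene group on a nitrogen that also carries a cyanophenyl group and a triazole ring. As drawn, C10-C3 forms and C4-O8 breaks. O8-C9 becomes a double bond, C5-C4 turns into a double bond, and C10-C5 becomes single.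

The forecaster reasoned that the two methyl groups on C4 would weaken the carbon-oxygen bond. It expected them to stabilise the partial positive charge developing on the allyl fragment, and it thought the new bond at the unsubstituted terminal C10 would bear no penalty. The forecaster concluded that these effects should bring the barrier down. The forecaster judged that the bromine on C7 would change the barrier slightly, and it assumed that the benzylic amine and triazole substituent would be spectators. The forecaster reasoned that the tertiary carbon would favour allyl-cation and phenoxide-like character, and it expected a stretched C4-O8 at the saddle point. It expected a long C10-C3 as well, since the ring carbon should be a reluctant nucleophile and the ring should keep much of its character at this point.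

The source of both energies and geometries is a neural network potential, OrbMol v2. In what follows, the scale is gas-phase electronic energy, from the minimum on the reactant side. The computation yields a 32.8 kcal/mol barrier. The blind guess of 31.0 kcal/mol for the barrier came out 1.8 kcal/mol too low. The product side of the step comes with a reaction energy that comes to 9.0 kcal/mol from the first minimum to the last. One starting conformer lies behind the barrier.

Now the bonds themselves, where the bond orders are Wiberg values, computed with GFN2-xTB. Around the ring, the saddle point has a C9-C3 bond order of 1.17 at the saddle point, a C7-C3 bond order of 1.27 and a C9-C12 bond order of 1.18. Next come a C12-C6 bond order of 1.61 and a C11-C7 bond order of 1.50. At the oxygen there is an O8-C9 bond order of 1.48. The allyl part has a C5-C4 bond order of 1.41 and a C10-C5 bond order of 1.48.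

The carbon-oxygen bond carries a C4-O8 bond order of 0.23. The reactant has C4-O8 of length 1.46 Å at the path's start, and the saddle point has C4-O8 measuring 2.17 Å in the transition structure. The forecast of 2.33 Å for C4-O8 was 0.16 Å too long. The new carbon-carbon bond has a C10-C3 bond order of 0.33. The product has C10-C3 of length 1.57 Å at the path's product end, and the saddle point has C10-C3 at 2.17 Å in the transition structure. The guess of 2.45 Å for C10-C3 lay 0.28 Å too long. The potential stands in for ωB97M-V/def2-TZVPD. To agree with DFT on steps of this kind, the energy of the saddle point was lowered by three tenths of a kcal/mol.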